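`Br[c:6]1[cH:3][cH:8]o[cH:4]1.C1CC1[CH:5]=[O:2]`

Two bonds have to be made in this step: C4-C5 forms between a ring carbon of the bromofuran and the aldehyde carbon, and C8-O2 forms between the ring carbon on the other side of the ring oxygen and the aldehyde oxygen. As drawn, no bond is broken outright. Within the furan `Br[c:6]1[cH:3][cH:8]o[cH:4]1`, C4-C6 drops to a single bond and C3-C8 drops to a single bond, while C6-C3 rises to a double bond; in the aldehyde `C1CC1[CH:5]=[O:2]`, C5-O2 drops to a single bond. C6 carries the bromine throughout, and C5 keeps its cyclopropyl group. The product `Br[C:6]1=[CH:3][C@@H:8]2O[C@H:4]1[C@H:5](C1CC1)[O:2]2` is a bicycle in which C4 and C8 are bridged both by the original furan oxygen and by the new C5-O2 unit. At the saddle point the reacting atoms form a ring of six atoms, and the approach located is the endo one.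

The saddle point and the minima on both sides were optimised at B3LYP-D3(BJ)/def2-SVP in the gas phase; every other level discussed below is a single point on those geometries. What this case can show is therefore limited and specific. How high is the barrier at the level of the geometries? What does each of the other three levels give for it? And where does the product lie relative to the two separated reactants at each of them?

A convention comes ahead of the values: energies are given in electronic energy at B3LYP-D3(BJ)/def2-SVP in the gas phase, unless something else is named, and a barrier is counted from the separated molecules. For the climb from furan and aldehyde to the saddle point, on the geometries optimised at B3LYP-D3(BJ)/def2-SVP, the saddle point's and those of the minima on both sides, the barrier in electronic energy above the separated molecules in the gas phase comes to 25.4 kcal/mol at B3LYP-D3(BJ)/def2-SVP, 32.9 kcal/mol at B3LYP/def2-SVP, 21.5 kcal/mol at PBE0-D3(BJ)/def2-SVP and 26.5 kcal/mol at ωB97M-V/def2-TZVP.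

The reaction energies deserve a separate look. The geometry's own level yields a reaction energy of 6.4 kcal/mol in electronic energy between the separate, relaxed molecules of the two sides at B3LYP-D3(BJ)/def2-SVP in the gas phase. The second level in the series returns a reaction energy of 14.6 kcal/mol in electronic energy between the separate, relaxed molecules of the two sides at B3LYP/def2-SVP//B3LYP-D3(BJ)/def2-SVP in the gas phase. Next comes a reaction energy of -1.5 kcal/mol in electronic energy between the separate, relaxed molecules of the two sides at PBE0-D3(BJ)/def2-SVP//B3LYP-D3(BJ)/def2-SVP in the gas phase. The last level of the series affords a reaction energy of 2.3 kcal/mol in electronic energy between the separate, relaxed molecules of the two sides at ωB97M-V/def2-TZVP//B3LYP-D3(BJ)/def2-SVP in the gas phase.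

There remain the shifts of the barrier against the level of the geometries, taken in the same order of levels. As computed, in electronic energy in the gas phase, the change from B3LYP-D3(BJ)/def2-SVP to B3LYP/def2-SVP//B3LYP-D3(BJ)/def2-SVP raises the barrier, counted from the separated molecules, by 7.6 kcal/mol. For the next level, in electronic energy in the gas phase, the change from B3LYP-D3(BJ)/def2-SVP to PBE0-D3(BJ)/def2-SVP//B3LYP-D3(BJ)/def2-SVP lowers the barrier, counted from the separated molecules, by 3.8 kcal/mol. Finally, in electronic energy in the gas phase, the change from B3LYP-D3(BJ)/def2-SVP to ωB97M-V/def2-TZVP//B3LYP-D3(BJ)/def2-SVP raises the barrier, counted from the separated molecules, by 1.1 kcal/mol.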